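Start with what sits where. The diene is `CO[C:8]1=[CH:9][CH:5]=[CH:1]C1`: a five-membered ring with a methoxy group on C8. C8 is doubly bonded to C9, C5 is doubly bonded to C1, and a ring methylene links C1 back to C8. C1 carries only a hydrogen. The partner is the aldehyde `FC[CH:7]=[O:2]`, with a fluoromethyl group on the carbonyl carbon C7 and O2 as the carbonyl oxygen.

Two bonds form on every path, and there are two ways to pair the atoms. In the ortho pairing C8-C7 and C1-O2 form, drawn here for endo ortho: `CO[C:8]1=[CH:9][CH:5]=[CH:1]C1.FC[CH:7]=[O:2]>>CO[C@@:8]12C[C@@H:1]([CH:5]=[CH:9]1)[O:2][C@H:7]2CF`. In the meta pairing C1-C7 and C8-O2 form, drawn here for endo meta: `CO[C:8]1=[CH:9][CH:5]=[CH:1]C1.FC[CH:7]=[O:2]>>CO[C@:8]12C[C@H:1]([CH:5]=[CH:9]1)[C@H:7](CF)[O:2]2`. Either way C7-O2 drops to a single bond, C8-C9 and C5-C1 drop to single bonds, and the bond between C9 and C5 rises to a double bond. The reacting atoms form a ring of six atoms at the transition state. Each pairing then comes as endo and exo, with the same bonds forming in both. The exo paths end at `CO[C@@]12C=C[C@@H](C1)O[C@H]2CF` for ortho and `CO[C@@]12C=C[C@@H](C1)[C@@H](CF)O2` for meta. That makes four paths from one pair of molecules.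

The forecaster reasoned that the methoxy group on C8 would push nucleophilic character onto C1. It reasoned that C7 should be the electrophilic end of the carbonyl and that O2 should be the nucleophilic end. The forecaster expected that the meta pairing of C1 with C7 and C8 with O2 would have clearly lower barriers than the ortho pairing. The forecaster argued that an endo fluoromethyl group would lay its carbon-fluorine bond over the remaining double bond. It expected that endo meta would come lowest and that exo meta would sit a little above it. The forecaster judged that the endo ortho geometry would press the fluoromethyl group against the methoxy group. It expected that exo ortho would lie below endo ortho and that endo ortho would be highest overall.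

What follows is electronic energy at ωB97M-V/def2-TZVP on geometries from B3LYP-D3(BJ)/def2-SVP in the gas phase, with each barrier counted from the separated molecules, wherever nothing else is named. The blind forecast that the barriers would rise in the order the endo meta path, the exo meta path, the exo ortho path and the endo ortho path does not hold: in rising order of the barrier in electronic energy above the separated molecules at ωB97M-V/def2-TZVP//B3LYP-D3(BJ)/def2-SVP in the gas phase: the endo meta path, 10.0 kcal/mol; the exo meta path, 11.5 kcal/mol; the endo ortho path, 19.1 kcal/mol; the exo ortho path, 21.6 kcal/mol.

Now the two meta paths side by side. In the calculation, the barrier in electronic energy above the separated molecules at ωB97M-V/def2-TZVP//B3LYP-D3(BJ)/def2-SVP in the gas phase of the endo meta path lies 1.5 kcal/mol below that of the exo meta path. The endo meta path is favoured over the exo meta path, of the paths computed. Across the two endo paths, the barrier in electronic energy above the separated molecules at ωB97M-V/def2-TZVP//B3LYP-D3(BJ)/def2-SVP in the gas phase of the endo ortho path lies 9.1 kcal/mol above that of the endo meta path. The whole series covers a range of 11.6 kcal/mol between the lowest and the highest value of the barrier in electronic energy above the separated molecules at ωB97M-V/def2-TZVP//B3LYP-D3(BJ)/def2-SVP in the gas phase in the series.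

Next, how far the bonds have come at each saddle point. By bond order is meant the Wiberg bond order in the IAO basis, by charge the IAO charge, at B3LYP-D3(BJ)/def2-SVP. The two forming bonds have made 48% of their change in bond order on average at the transition state of the endo ortho path, and the transition state of the endo ortho path is central. The two forming bonds have made 47% of their change in bond order on average at the transition state of the exo ortho path, and the transition state of the exo ortho path is central. The two forming bonds have made 40% of their change in bond order on average at the transition state of the endo meta path, and the transition state of the endo meta path is early. The two forming bonds have made 39% of their change in bond order on average at the transition state of the exo meta path, and the transition state of the exo meta path is early.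

How evenly do the two new bonds share that progress? In rising order of the synchronicity at the transition state: the exo meta path, 0.59, and the endo meta path, 0.61, about the same; the exo ortho path, 0.88, and the endo ortho path, 0.89, about the same. On the meta paths the two bonds can be told apart. At the transition state of the endo meta path, C8-O2 is less advanced than C1-C7, and C1-C7 is further along than C8-O2 at the transition state of the exo meta path.

Charges next. The diene termini hold 0.20 e on C8 at the transition state of the endo ortho path and 0.00 e on C1. Next come 0.19 e on C8 at the transition state of the exo ortho path and 0.00 e on C1. The meta structures hold -0.15 e on C1 at the transition state of the endo meta path and 0.32 e on C8. Then come -0.16 e on C1 at the transition state of the exo meta path and 0.32 e on C8.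

On to the aldehyde atoms. In rising order of the charge on C7 at the transition state: the endo ortho path, 0.10 e, and the exo ortho path, 0.10 e, about the same; the endo meta path, 0.15 e, and the exo meta path, 0.15 e, about the same.

Does the charge on C7 go along with the barrier?

Among the four paths, in every pair that differs in both, the lower barrier in electronic energy above the separated molecules at ωB97M-V/def2-TZVP//B3LYP-D3(BJ)/def2-SVP in the gas phase goes with the more positive charge on C7 at the transition state; in two further pairs the barrier differs though that charge does not.

In rising order of the charge on O2 at the transition state: the exo meta path, -0.55 e, and the endo meta path, -0.54 e, about the same; the exo ortho path, -0.47 e, and the endo ortho path, -0.46 e, about the same.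

Does the charge on O2 go along with the barrier?

Among the four paths, in every pair that differs in both, the lower barrier in electronic energy above the separated molecules at ωB97M-V/def2-TZVP//B3LYP-D3(BJ)/def2-SVP in the gas phase goes with the more negative charge on O2 at the transition state; in two further pairs the barrier differs though that charge does not.

Now the reaction energies. In rising order of the reaction energy in electronic energy between the separate, relaxed molecules of the two sides at ωB97M-V/def2-TZVP//B3LYP-D3(BJ)/def2-SVP in the gas phase: the endo meta path, -17.2 kcal/mol, and the exo meta path, -16.8 kcal/mol, about the same; the exo ortho path, -11.0 kcal/mol; the endo ortho path, -8.8 kcal/mol.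

Does the reaction energy go along with the barrier?

Among the four paths, in four of the five pairs that differ in both, the lower barrier in electronic energy above the separated molecules at ωB97M-V/def2-TZVP//B3LYP-D3(BJ)/def2-SVP in the gas phase goes with the lower reaction energy between the separate, relaxed molecules of the two sides, in the other one with the higher; in one further pair the barrier differs though the reaction energy does not.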